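Start with what the drawing shows and take nothing else on trust. The reactant is `C=[C:7](N)[CH2:5][C:6](N)=[O:8]`. C7 is an alkene carbon that carries an amino group and a terminal methylene partner; its third neighbour is the methylene carbon C5. C5 is joined on its other side to C6, the carbon of a primary amide, and C6 is doubly bonded to O8 and carries its own amino group. The product is `C=[C:7](N)[O:8][C:6](N)=[CH2:5]`. There C7 keeps its amino group and its methylene partner and is attached to O8, while C5 has become a terminal methylene carbon on C6.

Reading one drawing against the other gives the list of changes. C7-O8 forms. C5-C7 breaks. C5-C6 rises to a double bond. C6-O8 drops to a single bond. The atoms C5, C6, O8 and C7 are the ones involved, and at the transition state the reacting atoms form a ring of four atoms: C7 passes from C5 to O8 across the amide carbon.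

What has to be known? Where do the atoms stand at the two ends of the stretch in which the bonds change, and what is the energy there? Where on that stretch does the transition state lie? Does the path run in a single sweep? How high is the barrier?

Two conventions must be fixed for any of this to mean something. On energies: barriers are counted from the minimum at the reactant end of the path; unless something else is named they are given in electronic energy, in the gas phase, at B3LYP-D3(BJ)/def2-SVP. On bonding: bond orders are Wiberg bond orders in the IAO basis.

Now to the reactant end of the stretch, with an eye on the distance between C7 and O8 and on the bond that still holds C7 to C5. The calculation finds that at 2% of the stretch of the path in which the bonds change the electronic energy at B3LYP-D3(BJ)/def2-SVP in the gas phase is 46.8 kcal/mol above the minimum at the reactant end of the path, with C7-O8 at 2.23 Å (bond order 0.04), C5-C7 at 1.74 Å (0.92).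

The next thing to settle is the place of the top. According to the computed path, the transition state lies at 50% of the stretch of the path in which the bonds change. As for the bond changes there, judged by how far the bond changes have come, the transition state is central. On the form of the profile, the path has a single stage.

Which of the two bonds to C7 has come further at that top? Here C5-C7 is further along than C7-O8 at the transition state.

How high is it? The path's own level yields a barrier in electronic energy above the minimum at the reactant end of the path at B3LYP-D3(BJ)/def2-SVP in the gas phase that comes to 89.6 kcal/mol. A second energy on the same geometry shows a barrier in electronic energy above the minimum at the reactant end of the path at ωB97M-V/def2-TZVP//B3LYP-D3(BJ)/def2-SVP in the gas phase that comes to 91.6 kcal/mol.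

What remains is the product end of the stretch, where the same two contacts of C7 are the ones to inspect: at 98% of the stretch of the path in which the bonds change the electronic energy at B3LYP-D3(BJ)/def2-SVP in the gas phase is 53.7 kcal/mol above the minimum at the reactant end of the path, with C7-O8 at 1.46 Å (bond order 0.88), C5-C7 at 2.54 Å (0.01).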